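Trust the drawing and nothing else for now. The reaction as drawn is `CC[C:1]#[N+:6][O-:7].CCC[C:8]#[N:5]>>CCC[c:8]1[o:7][n:6][c:1](CC)[n:5]1`. C1 carries an ethyl group and is triply bonded to N6, which bears a formal positive charge. N6 is joined to O7, which bears a formal negative charge. In the second molecule a propyl group sits on C8, and C8 is triply bonded to N5, which carries no substituent at all. Each reacting carbon therefore holds one alkyl chain, ethyl on C1 and propyl on C8. The right-hand side shows a ring of five atoms: C8, O7, N6, C1 and N5 in that order, with N5 closing back onto C8. The ethyl group stays on C1 and the propyl group stays on C8. Two bonds form, C1-N5 and O7-C8. No atom leaves. C1 still joins N6 and C8 still joins N5, and both links are drawn as triple bonds on the left and as ring bonds on the right.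

The step drawn here, read from left to right, is a 1,3-dipolar cycloaddition of a nitrile oxide to a cyano group.

A name is no evidence, so each claim from here on has to come from the calculation. The setting, unless another is named: electronic energy, B3LYP-D3(BJ)/def2-SVP, the gas phase, with a barrier measured from the complex of the two partners. The bond orders are of Wiberg's kind, in the IAO basis and the charges are IAO charges.

C1 and N5 sit on different molecules on the left, and so do O7 and C8. What distance separates each pair on the climb, and what bond order does each pair show there? 25% of the way along the stretch of the path in which the bonds change, the electronic energy at B3LYP-D3(BJ)/def2-SVP in the gas phase lies 20.0 kcal/mol above the complex of the two partners; C1-N5 measures 2.12 Å (bond order 0.22), O7-C8 measures 2.30 Å (0.16).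

A sceptic wants the saddle point pinned down next. Where does the transition state lie? 32% of the stretch of the path in which the bonds change lies before the transition state.

How high does it stand? The calculation gives a 20.7 kcal/mol barrier in electronic energy above the complex of the two partners at B3LYP-D3(BJ)/def2-SVP in the gas phase. Beside it stands a 21.4 kcal/mol barrier in electronic energy above the complex of the two partners at ωB97M-V/def2-TZVP//B3LYP-D3(BJ)/def2-SVP in the gas phase.

Judged by bond order, how far have C1-N5 and O7-C8 come at that transition state, taken as a pair? The two forming bonds have made 23% of their change in bond order at the transition state, on average: by that measure (under 40% early, over 60% late) it is early; where it lies on the way, in per cent of the stretch, is another measure. Along the path the bonds change in one stage.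

The drawn ring deserves trust only once the distances show it. What do C1-N5 and O7-C8 measure near the close of the stretch, and what bond orders do they carry? 99% of the way along the stretch of the path in which the bonds change, the electronic energy at B3LYP-D3(BJ)/def2-SVP in the gas phase lies 34.1 kcal/mol below the complex of the two partners; C1-N5 measures 1.42 Å (bond order 1.17), O7-C8 measures 1.43 Å (1.06). At 99% of that stretch the path is not yet at its end: the energy there lies 10.7 kcal/mol above the minimum at the product end of the path. The step as a whole carries a -44.8 kcal/mol reaction energy in electronic energy between the minima at the two ends of the path at B3LYP-D3(BJ)/def2-SVP in the gas phase.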